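I begin with the neighbours of the moving part: an indole with chlorines on its benzo ring, attached to a pyrrole that holds a twin indole. I draw the whole thing and keep the labels in view. `Clc1[cH:7][c:8]2[c:12](-[c:4]3[c:5]([cH:11][nH][cH:2]3)-[c:10]3[cH:9][nH]c4[c:3]3cc(Cl)c(c4)Cl)[cH:13][nH]c2cc1Cl` I read the moving part as C4-C12, the bond from the pyrrole to that first indole. Of the four atoms beside the axis, C2 bears a hydrogen, C5 bears an aryl ring, C13 bears a hydrogen and C8 belongs to a fused ring. The step is the passage of two joined aromatic rings through a common plane. Going through the plane brings C5 past C13 and C2 past C8. Both geometries and energies were computed with a neural network potential named OrbMol v2.

The forecaster saw a pyrrole core holding indole units on adjacent carbons and thought of a crowded ortho-diaryl system, eased a little by the way such a core splays its substituents outward. At the start it placed the moving indole well out of the pyrrole plane, as the neighbour on C5 blocked the flatness that conjugation across C4-C12 favoured, and it pictured a propeller with the indoles partly stacked face to face. It judged the chlorines too remote to do anything beyond nudging the electrostatics of that stacking. In the flat form it foresaw a contact of H7 with H2 on the open side, eased by the wide exterior angles of the rings, and a worse one on the crowded side, where H13 was driven toward C5 and C10. It reasoned that the neighbour could turn nearly perpendicular, present its pi face to H13 and bend away a little, while the angles at C4 and C12 opened. The lost stacking had to be paid for too, with regained conjugation returning only part of the cost. It settled on a moderate barrier, above that of an unhindered aryl-pyrrole and far from locked.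

Now I open the calculation. What does it cost to cross the plane? Gas-phase electronic energy is meant, measured from the starting minimum, save where noted. I read a barrier of 2.8 kcal/mol in electronic energy. The path started from a single initial conformer. Adding thermal terms, I get 3.4 kcal/mol as the free energy of activation at 298 K (Grimme's treatment of low modes). I set the forecast beside that figure. The forecast of 7.5 kcal/mol for the barrier in electronic energy came out 4.7 kcal/mol too high.

Where does the step end? The step ends 1.7 kcal/mol above its start in electronic energy. In free energy at 298 K, end minus start is 1.4 kcal/mol. From the far side, I count a barrier of 1.1 kcal/mol in electronic energy for the way back.

How far does the moving indole swing? The twist of one ring against the other reads 4° at the top of the barrier, against about 45° in the starting form and about 40° in the final form. On the twist at the start the forecaster said 50°, which is about 5° too wide. At the top of the barrier the dihedral angle C5-C4-C12-C8 comes to 175°.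

I walk to the contacts next, one edge at a time. Where C5 passes C13, the nearest approach is C3···H13 at 2.52 Å. At the top of the barrier, where C2 meets C8, H2···H7 is down to 1.99 Å. Does the neighbour stay still? The group joined through C10-C5 turns as well.

Last, I check the frame around the axis. In the starting form the angle C5-C4-C12 is 126°, at the top of the barrier 127°, in the final form 127°. C4-C12 stays at 1.46 Å throughout. The potential approximates ωB97M-V/def2-TZVPD. I keep one limit in view before I stop. Only this passage was computed, not the one that brings C5 past C8.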